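`Fc1ccc([N:5]=[N+:6]=[N-:2])cc1.CCOC[C:7]#[CH:3]`

Start with what you can read off the drawing. The azide carries a fluorophenyl ring on N5, with the fluorine para to that nitrogen; N6 is the central nitrogen and N2 the terminal one. The alkyne has a plain hydrogen on C3 and an ethoxymethyl group on C7. Here is the step in full: `Fc1ccc([N:5]=[N+:6]=[N-:2])cc1.CCOC[C:7]#[CH:3]>>CCOC[c:7]1[n:2][n:6][n:5](-c2ccc(F)cc2)[cH:3]1`. Which atoms meet? N5 bonds to C3 and N2 bonds to C7, so two new bonds form and a five-membered ring closes, made up of N5, N6, N2, C7 and C3. The fluorophenyl ring stays on N5, and the ethoxymethyl group stays on C7. The step drawn here, read from left to right, is a 1,3-dipolar cycloaddition of an azide to an alkyne.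

Where do the structures come from? The saddle point and the minima on both sides were optimised at B3LYP-D3(BJ)/def2-SVP, and every other level you meet today is a single point on those optimised structures. That leaves you with three questions. How high is the barrier at this level of optimisation? What does each of the other levels give for it? And what happens to the reaction energy? Unless the sentence names something else, read every energy as electronic energy at B3LYP-D3(BJ)/def2-SVP in the gas phase and every barrier as measured from the separated molecules.

So, the level of the optimisation itself: how high is the saddle point? The calculation finds a barrier that comes to 12.9 kcal/mol above the separated molecules, in electronic energy at B3LYP-D3(BJ)/def2-SVP in the gas phase. Now stay with the same functional and change the basis set. Here you get a barrier that comes to 11.4 kcal/mol above the separated molecules, in electronic energy at B3LYP-D3(BJ)/6-31G(d)//B3LYP-D3(BJ)/def2-SVP in the gas phase. Next, change both the functional and the basis set. This single point yields a barrier that comes to 18.8 kcal/mol above the separated molecules, in electronic energy at M06-2X/6-311+G(d,p)//B3LYP-D3(BJ)/def2-SVP in the gas phase.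

What about the reaction as a whole, from the separate molecules to the ring? Take the three levels in the same order. You begin with a reaction energy that comes to -73.0 kcal/mol between the separate, relaxed molecules of the two sides, in electronic energy at B3LYP-D3(BJ)/def2-SVP in the gas phase. Next comes a reaction energy that comes to -74.9 kcal/mol between the separate, relaxed molecules of the two sides, in electronic energy at B3LYP-D3(BJ)/6-31G(d)//B3LYP-D3(BJ)/def2-SVP in the gas phase. The third level brings a reaction energy that comes to -72.3 kcal/mol between the separate, relaxed molecules of the two sides, in electronic energy at M06-2X/6-311+G(d,p)//B3LYP-D3(BJ)/def2-SVP in the gas phase.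

Now go back to the barrier and set each single point beside the level of the optimisation. How large is the shift when only the basis set changes? Set against B3LYP-D3(BJ)/def2-SVP, B3LYP-D3(BJ)/6-31G(d)//B3LYP-D3(BJ)/def2-SVP lowers the barrier, counted from the separated molecules, by 1.5 kcal/mol; both barriers are in electronic energy in the gas phase. And when both parts of the level change? Set against B3LYP-D3(BJ)/def2-SVP, M06-2X/6-311+G(d,p)//B3LYP-D3(BJ)/def2-SVP raises the barrier, counted from the separated molecules, by 5.9 kcal/mol; both barriers are in electronic energy in the gas phase.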